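The bonds at stake in `C[C:1]1=[CH:2][C@@H:5](OC(F)(F)F)[O:3]1>>C[C:1](/[CH:2]=[CH:5]/OC(F)(F)F)=[O:3]` are O3-C5, O3-C1, C2-C5 and C1-C2. Of these four, O3-C5 breaks, and it is the only bond that disappears; no bond forms between atoms that are unbonded in the reactant. The other three remain and change their order: O3-C1 rises to a double bond, C2-C5 rises to a double bond, and C1-C2 drops to a single bond. The reactant is a four-membered ring made of C1, C2, C5 and O3, with its one double bond between C1 and C2. C1 carries the methyl group and is bonded to O3. C2 carries a hydrogen atom. C5 carries a hydrogen atom and the trifluoromethoxy group, and it is bonded to O3 as well, so this ring carbon bears two oxygen atoms. When O3-C5 breaks, the ring opens and the four atoms form a chain in the order O3, C1, C2, C5. The product is a methyl ketone: O3 is the carbonyl oxygen on C1, and C1 is joined through C2 to C5. Nothing leaves or enters the molecule, so reactant and product are isomers. The methyl group stays on C1 and the trifluoromethoxy group stays on C5, and neither group has a bond among those that change. C5 is a stereocentre in the reactant and a doubly bonded carbon in the product, where the double bond C2-C5 is drawn with C1 and the trifluoromethoxy group on opposite sides. How high is the saddle point between these two structures?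

Each number in a solvent rests on single points at the gas-phase geometries, in electronic energy at B3LYP-D3(BJ)/def2-SVP, and is set against the gas phase; the barrier is counted from the minimum at the reactant end of the path; up to 0.5 kcal/mol counts as about the same. For this ring opening the calculation gives a barrier of 17.9 kcal/mol in the gas phase. In acetonitrile the conductor-like model lowers the barrier by 0.3 kcal/mol and SMD raises it by 0.3 kcal/mol: both count as about the same as in the gas phase. In toluene the conductor-like model lowers the barrier by 0.2 kcal/mol and SMD raises it by 0.3 kcal/mol: both count as about the same as in the gas phase. Between the two solvents in the conductor-like model the barrier differs by 0.1 kcal/mol, which counts as about the same. Charges are IAO charges. The labelled atoms are the ring atoms of the reactant as drawn, C1, C2, C5 and O3, and the bonds that change at them are O3-C5, O3-C1, C2-C5 and C1-C2. Signs aside, the labelled atoms bear 0.14 e more charge at the transition state than at the reactant end of the path. Of every 100 steps computed alike whose labelled atoms bear over 0.10 e more charge, signs aside, at the transition state, acetonitrile in the conductor-like model lowers the barrier in 64, leaves it about the same in 21 and raises it in 15: this step is one of the 21 with about the same barrier; in SMD acetonitrile leaves this step's barrier about the same.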